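The bonds to be made and broken are read from `[CH2:3]=[N+:7]=[N-:2].CCO[C:5](C)=[CH2:9]>>CCO[C@:5]1(C)[CH2:3][N:7]=[N:2][CH2:9]1`: C3-C5 and N2-C9 form, and C3-N7 and C5-C9 each drop to a single bond. As drawn, from left to right, this step is a 1,3-dipolar cycloaddition of a diazo compound to an alkene. On the left stand two molecules. The first, `[CH2:3]=[N+:7]=[N-:2]`, is diazomethane, a chain of C3, N7 and N2 with a formal positive charge on N7 and a formal negative charge on N2. The second, `[CH2:9]=[C:5](C)OCC`, is an enol ether whose alkene carbons are C5 and C9. C9 is a methylene end, and C5 carries a methyl group and an ethoxy group. On the right stands one molecule, `CCO[C:5]1(C)[CH2:3][N:7]=[N:2][CH2:9]1`, a ring of five atoms with a double bond between N7 and N2 and no formal charge. The two ends of the diazo chain are the atoms that gain new partners: C3 is bonded to the substituted carbon C5, and N2 to the methylene carbon C9. The methyl and ethoxy groups stay on C5, now a ring carbon.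

Both reaction energies are taken between the separate, relaxed molecules of the two sides, the reactant side's energy being taken off the product side's; the class is one in which two molecules become one; the geometries, the harmonic frequencies and the energies all come from one level, B3LYP-D3(BJ)/def2-SVP in the gas phase; each species counts as an ideal gas at 1 atm, 298.15 K. In electronic energy the reaction energy is -26.5 kcal/mol, in free energy -8.5 kcal/mol: this step's correction comes to +18.0 kcal/mol. By itself the entropy term is +14.5 kcal/mol: of two molecules' translation and rotation only one molecule's is left in the product; zero-point energy and thermal enthalpy make up the other +3.5 kcal/mol of the correction. Class aside, over 22,021 computed steps in which two molecules become one, none larger than 28 non-hydrogen atoms, the median of the corrections is +18.1 kcal/mol and four in five fall between +16.1 kcal/mol and +19.7 kcal/mol; for a step whose class is not counted, that gives: electronic reaction energy plus 18.1 kcal/mol, margin 2.0 kcal/mol. The margin is too narrow for some kinds of joining, though, whose correction is only about 15 kcal/mol. In this one class 719 steps are counted: median correction +18.4 kcal/mol, four fifths of them between +17.2 kcal/mol and +19.5 kcal/mol; the step told here stands inside that range. The finer rule puts the reaction energy in free energy of a further step of the class at its electronic reaction energy plus 18.4 kcal/mol, margin 1.2 kcal/mol (how far that range reaches from its median); the two margins come from how far the corrections scatter; the error of the level itself is in neither. On this step the coarser rule gives -8.4 kcal/mol against -8.5 kcal/mol computed: 0.1 kcal/mol apart, inside the coarser rule's margin of 2.0 kcal/mol. By the class's rule the estimate is -26.5 kcal/mol plus 18.4 kcal/mol, or -8.1 kcal/mol: a gap of 0.4 kcal/mol to the computed -8.5 kcal/mol, inside that rule's margin of 1.2 kcal/mol; here the coarser rule comes nearer.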